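`FC(F)(F)[C:9]([CH:8]=[CH2:1])=[O:5].C/[CH:3]=[CH:6]\c1ccco1`

Notes on the barrier, for later. Start with the drawing. C9 is a carbonyl carbon: it carries O5 and the trifluoromethyl group, and its other neighbour is the vinyl unit C8 and C1, with C1 the methylene end. On the other molecule, C3 bears a methyl group and C6 bears a furan ring, and those two groups are cis across the alkene. As drawn: `FC(F)(F)[C:9]([CH:8]=[CH2:1])=[O:5].C/[CH:3]=[CH:6]\c1ccco1>>C[C@@H:3]1[CH2:1][CH:8]=[C:9](C(F)(F)F)[O:5][C@@H:6]1c1ccco1`. As drawn, from left to right, this step is a hetero-Diels-Alder reaction of a heterodiene with an alkene. Two bonds form, C1-C3 and O5-C6. The product is a six-membered ring holding O5. In that ring C8-C9 rises to a double bond, while C9-O5, C1-C8 and C3-C6 each drop to a single bond.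

What height should one guess from the structures? The forecaster reasoned that the furyl group would raise the occupied orbital of the alkene. It reasoned that the trifluoromethyl ketone would lower the vacant orbital of the heterodiene. That small frontier gap should mean a low barrier. The forecaster thought the lost conjugation of the furan with the alkene would add a little cost, and it thought the cis substituents would add some too. For the reaction energy, the forecaster reasoned that two new sigma bonds would replace two pi bonds. One of them should be a strong carbon-oxygen bond. The forecaster expected the lost carbonyl pi bond and the lost furan conjugation to eat into that gain. It expected a moderately downhill electronic energy.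

A note to self on conventions: here the level is ωB97M-V/def2-TZVP//B3LYP-D3(BJ)/def2-SVP in the gas phase, energies are told in electronic energy and a barrier is measured from the separated molecules, save where something else is named. The saddle point stands at a 19.2 kcal/mol barrier above the separated molecules, in electronic energy at ωB97M-V/def2-TZVP//B3LYP-D3(BJ)/def2-SVP in the gas phase. The blind forecast of 13.0 kcal/mol for the barrier in electronic energy above the separated molecules at ωB97M-V/def2-TZVP//B3LYP-D3(BJ)/def2-SVP in the gas phase lies 6.2 kcal/mol under the calculated value.

Same saddle point, other kinds of energy. Next comes zero-point energy, with a 20.8 kcal/mol barrier above the separated molecules, in electronic energy with zero-point energy at ωB97M-V/def2-TZVP//B3LYP-D3(BJ)/def2-SVP in the gas phase. Enthalpy brings a 20.0 kcal/mol barrier above the separated molecules, in enthalpy at ωB97M-V/def2-TZVP//B3LYP-D3(BJ)/def2-SVP in the gas phase. The quantity a rate depends on is the height of the saddle point over its starting point once thermal motion is counted in. Here the climb comes out as a 34.4 kcal/mol barrier above the separated molecules, in free energy (harmonic, 1 atm) at ωB97M-V/def2-TZVP//B3LYP-D3(BJ)/def2-SVP in the gas phase. The other standard state gives a 32.5 kcal/mol barrier above the separated molecules, in free energy (harmonic, 1 M) at ωB97M-V/def2-TZVP//B3LYP-D3(BJ)/def2-SVP in the gas phase. The low-mode treatment gives a 35.3 kcal/mol barrier above the separated molecules, in free energy (low modes after Grimme, 1 atm) at ωB97M-V/def2-TZVP//B3LYP-D3(BJ)/def2-SVP in the gas phase. Both changes at once give a 33.4 kcal/mol barrier above the separated molecules, in free energy (low modes after Grimme, 1 M) at ωB97M-V/def2-TZVP//B3LYP-D3(BJ)/def2-SVP in the gas phase.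

So far every count started from the separated molecules. The two partners also form a complex at the reactant end of the path, a minimum and a zero of its own. Counted from there, the saddle point carries a 25.1 kcal/mol barrier above the complex of the two partners, in electronic energy at ωB97M-V/def2-TZVP//B3LYP-D3(BJ)/def2-SVP in the gas phase. The free-energy counterpart is a 28.9 kcal/mol barrier above the complex of the two partners, in free energy (harmonic, 1 atm) at ωB97M-V/def2-TZVP//B3LYP-D3(BJ)/def2-SVP in the gas phase. Counted from the complex of the two partners the barrier in electronic energy at B3LYP-D3(BJ)/def2-SVP in the gas phase is 8.6 kcal/mol higher than counted from the separated molecules. One caution: in a basis of this size each partner borrows the other's basis functions once the two are close, which lowers the complex and the transition state by a few kcal/mol against the separated molecules (basis-set superposition).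

Now where the step leads. The path has a reaction energy of -25.2 kcal/mol between the minima at the two ends of the path, in electronic energy at ωB97M-V/def2-TZVP//B3LYP-D3(BJ)/def2-SVP in the gas phase. It also has a reaction energy of -20.1 kcal/mol between the minima at the two ends of the path, in electronic energy at B3LYP-D3(BJ)/def2-SVP in the gas phase. The overall balance shows a reaction energy of -32.3 kcal/mol between the separate, relaxed molecules of the two sides, in electronic energy at ωB97M-V/def2-TZVP//B3LYP-D3(BJ)/def2-SVP in the gas phase. The blind forecast of -22.0 kcal/mol for the reaction energy in electronic energy between the separate, relaxed molecules of the two sides at ωB97M-V/def2-TZVP//B3LYP-D3(BJ)/def2-SVP in the gas phase lies 10.3 kcal/mol over the calculated value.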